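Start with what is drawn. Here are the two molecules, `N#Cc1ccc([N:9]=[N+:2]=[N-:8])cc1` and `CO[C:3](C)=[CH2:5]`. What sits on the reacting atoms? In the three-nitrogen chain, N9 carries a benzene ring with a cyano group on the ring carbon opposite N9, N2 stands in the middle, and N8 carries nothing at all. In the alkene, C3 carries a methoxy group and a methyl group, while C5 is a bare methylene end.

What can these two partners do? The chain ends N9 and N8 can each reach one carbon of the double bond, so a ring of five atoms closes, and you have two ways of pairing the ends. The substituted carbon at substituted nitrogen path is `N#Cc1ccc([N:9]=[N+:2]=[N-:8])cc1.CO[C:3](C)=[CH2:5]>>CO[C@:3]1(C)[N:9](c2ccc(C#N)cc2)[N:2]=[N:8][CH2:5]1`: N9-C3 forms, N8-C5 forms, and the product is `CO[C@@]1(C)CN=NN1c1ccc(C#N)cc1`. The substituted carbon at terminal nitrogen path is `N#Cc1ccc([N:9]=[N+:2]=[N-:8])cc1.CO[C:3](C)=[CH2:5]>>CO[C@@:3]1(C)[N:8]=[N:2][N:9](c2ccc(C#N)cc2)[CH2:5]1`: N9-C5 forms, N8-C3 forms, and the product is `CO[C@:3]1(C)[CH2:5][N:9](c2ccc(C#N)cc2)[N:2]=[N:8]1`. In both drawn products, C3-C5 drops to a single bond, and so does N9-N2.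

What could the structures alone tell you about this fork? The forecaster reasoned that the cyano group would drain electron density from the nitrogen chain. The forecaster reasoned that the oxygen would push density through C3 onto C5. That should make C5 the nucleophilic end of the alkene. The forecaster argued that N8 would be the electrophilic end of the chain and N9 the less electrophilic one. The forecaster judged that the opposite pairing would mismatch the ends. The forecaster expected that the substituted carbon at substituted nitrogen path would have the lower barrier. The forecaster guessed a size for the gap as well.

Now for the energies: unless something else is named, an energy here is an electronic energy at ωB97M-V/def2-TZVP on geometries from B3LYP-D3(BJ)/def2-SVP in the gas phase and a barrier is counted from the separated molecules. On the ordering of the two paths, the blind forecast that the substituted carbon at substituted nitrogen path would have the lower barrier holds: the barrier in electronic energy above the separated molecules at ωB97M-V/def2-TZVP//B3LYP-D3(BJ)/def2-SVP in the gas phase on the substituted carbon at terminal nitrogen path, 26.3 kcal/mol, is higher than that on the substituted carbon at substituted nitrogen path, 18.3 kcal/mol. The blind forecast of 4.0 kcal/mol for the gap by which the substituted carbon at substituted nitrogen path would lie below the other, both barriers taken in electronic energy above the separated molecules at ωB97M-V/def2-TZVP//B3LYP-D3(BJ)/def2-SVP in the gas phase, came out 4.0 kcal/mol too small. In the calculation, the barrier in electronic energy above the separated molecules at ωB97M-V/def2-TZVP//B3LYP-D3(BJ)/def2-SVP in the gas phase of the substituted carbon at terminal nitrogen path lies 8.0 kcal/mol above that of the substituted carbon at substituted nitrogen path. The substituted carbon at substituted nitrogen path is favoured over the substituted carbon at terminal nitrogen path, of the paths computed.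

One more pair of barriers belongs beside these. The barrier in electronic energy above the separated molecules at B3LYP-D3(BJ)/def2-SVP in the gas phase on the substituted carbon at substituted nitrogen path, 10.7 kcal/mol, is lower than that on the substituted carbon at terminal nitrogen path, 19.0 kcal/mol. And what about the far end of each path, the finished rings? The reaction energy in electronic energy between the separate, relaxed molecules of the two sides at ωB97M-V/def2-TZVP//B3LYP-D3(BJ)/def2-SVP in the gas phase on the substituted carbon at substituted nitrogen path, -30.9 kcal/mol, is lower than that on the substituted carbon at terminal nitrogen path, -29.0 kcal/mol.

Now go back to the saddle points and look at the atoms there. Bond orders are Wiberg bond orders in the IAO basis and charges are IAO charges, at B3LYP-D3(BJ)/def2-SVP. What do the two transition states share? Each has the reacting atoms in a ring of five atoms, and the transition state is early in both paths. How far have the new bonds come? The mean share of their change in bond order that the two forming bonds have made at the transition state of the substituted carbon at substituted nitrogen path, 33%, and that at the transition state of the substituted carbon at terminal nitrogen path, 34%, are about the same.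

Where do the two paths part, then? Ask first whether the two forming bonds keep pace with each other. The synchronicity at the transition state of the substituted carbon at substituted nitrogen path, 0.65, is smaller than that at the transition state of the substituted carbon at terminal nitrogen path, 1.00. For the substituted carbon at substituted nitrogen path, at the transition state of the substituted carbon at substituted nitrogen path, N9-C3 is less advanced than N8-C5.

Turn next to the atoms themselves, beginning with the carbon ends. Along the substituted carbon at substituted nitrogen path you find 0.28 e on C3 at the transition state of the substituted carbon at substituted nitrogen path and -0.35 e on C5. Along the other path you find 0.21 e on C3 at the transition state of the substituted carbon at terminal nitrogen path and -0.27 e on C5. Now take the bare end of the chain. The charge on N8 at the transition state of the substituted carbon at substituted nitrogen path, -0.14 e, is more positive than that at the transition state of the substituted carbon at terminal nitrogen path, -0.19 e. And the nitrogen that carries the ring? The charge on N9 at the transition state of the substituted carbon at terminal nitrogen path, -0.17 e, is more positive than that at the transition state of the substituted carbon at substituted nitrogen path, -0.24 e.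

Does the charge on N9 at the transition state go along with the barrier in this pair?

In this pair the lower barrier in electronic energy above the separated molecules at ωB97M-V/def2-TZVP//B3LYP-D3(BJ)/def2-SVP in the gas phase goes with the more negative charge on N9 at the transition state.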